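On seeing the two structures, the forecaster thought of a dipole meeting an alkyne. It reasoned that the diazo carbon would be the nucleophilic end of its molecule. The forecaster argued that the acetyl group on that carbon should weaken its donor ability only somewhat. The forecaster judged that the ester and the trifluoromethyl group should make the triple bond a good acceptor, and it thought, probably mistakenly, that the ester-bearing carbon would be the keener of the two alkyne carbons (an ester normally makes the far carbon, here the one bearing the trifluoromethyl group, the more electrophilic). From that the forecaster expected a transition state with a carbon-carbon contact shorter than the nitrogen-carbon contact. The forecaster assumed that bringing two gas-phase molecules into one would cost entropy, and it reasoned that this cost should be added on top of the climb that an activated alkyne would need. With both new bonds still long and the alkyne only partly rehybridised, the forecaster expected an early transition state.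

Now look at what you can read off the drawings yourself. To fix the names, partner A is `CC(=O)[CH:8]=[N+:7]=[N-:2]`, which bears N2, N7 and C8, and partner B is `COC(=O)[C:5]#[C:3]C(F)(F)F`, which bears C3 and C5. C8 carries the acetyl group and one hydrogen, and N7 stands between C8 and the terminal N2. In the alkyne, C5 bears the ester group and C3 the trifluoromethyl group. C8-C5 forms and N2-C3 forms, so a ring closes. The whole reaction, with labels, is `CC(=O)[CH:8]=[N+:7]=[N-:2].COC(=O)[C:5]#[C:3]C(F)(F)F>>COC(=O)[C:5]1=[C:3](C(F)(F)F)[N:2]=[N:7][C@H:8]1C(C)=O`. What does the product ring contain? Count with me: C8, C5, C3, N2 and N7, five atoms as drawn.

How close have the partners come at the saddle point? Take the carbon-carbon contact: the optimised structure has C8-C5 measuring 2.23 Å at the transition state. The forecast of 2.20 Å for C8-C5 came out 0.03 Å too short, which counts as a hit. And the other contact? There the geometry shows N2-C3 measuring 2.20 Å. On that distance, the forecast of 2.55 Å for N2-C3 came out 0.35 Å too long.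

Lengths are one view of a bond; you can also ask how much bonding is there. A word on definitions: bond orders are Wiberg bond orders in the IAO basis and charges are IAO charges, at B3LYP-D3(BJ)/def2-SVP. For the two contacts, the bond order of C8-C5 at the transition state, 0.30, and that of N2-C3, 0.29, are about the same. Set against the product, C8-C5 has covered 29% of the way to its product bond order at the transition state, and N2-C3 has covered 26% of the way to its product bond order. The triple bond of the alkyne is the next thing to ask about, and the calculation finds a C5-C3 bond order of 2.42. As for the course of the reaction, the path runs in one stage. Where along that course does the saddle point lie? The blind forecast that the transition state would be early holds: this is an early transition state.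

Which way does charge move between the two molecules? By the saddle point, partner A has given up 0.16 e of charge at the transition state.

You are now ready for the energies, and they need a convention: the level is ωB97M-V/def2-TZVP//B3LYP-D3(BJ)/def2-SVP in the gas phase and the energies are given in free energy (low modes after Grimme, 1 M), unless something else is named; a barrier is counted from the separated molecules. What does it cost to bend the two molecules into shape, and what comes back? In the computed decomposition, the 19.1 kcal/mol of electronic energy to distort partner A, the 10.2 kcal/mol of electronic energy to distort partner B and the electronic interaction energy of -22.5 kcal/mol between them add up to the barrier of 6.8 kcal/mol in electronic energy above the separated molecules at B3LYP-D3(BJ)/def2-SVP in the gas phase. How high is the climb in the quantity that was asked for? The answer of the calculation is a 23.7 kcal/mol barrier in free energy (low modes after Grimme, 1 M) above the separated molecules at ωB97M-V/def2-TZVP//B3LYP-D3(BJ)/def2-SVP in the gas phase. Concerning this height, the blind forecast of 22.0 kcal/mol for the barrier in free energy (low modes after Grimme, 1 M) above the separated molecules at ωB97M-V/def2-TZVP//B3LYP-D3(BJ)/def2-SVP in the gas phase came out 1.7 kcal/mol too low, which counts as a hit.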